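`C1COC(/[CH:1]=[CH:7]/[CH2:3][B:4]2OCCO2)O1`

To make, B4-C1; to break, B4-C3; both belong to this step: `C1COC(/[CH:1]=[CH:7]/[CH2:3][B:4]2OCCO2)O1>>C1COC([C@@H:1]([CH:7]=[CH2:3])[B:4]2OCCO2)O1`. The step drawn here, read from left to right, is a 1,3-borotropic shift of an allylboron compound.

Reactant, for my own reference: one neutral molecule, a short chain with a five-membered ring at each end. At one end is a ring of three carbons and two oxygens, with both oxygens attached to the same ring carbon. That ring carbon bears one hydrogen and is bonded to C1. C1 has one hydrogen of its own and is double-bonded to C7, which also has one hydrogen. The double bond is drawn trans: the ring carbon on C1 and C3 on C7 stand on opposite sides of it. C3 is a methylene carbon, bonded to C7 on one side and to B4 on the other. B4 belongs to the second ring, made of boron, two oxygens and two methylene carbons, with both oxygens attached to boron. So B4 has three bonds, two to oxygen and one to carbon, and carries no formal charge.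

Now the changes, by label. B4-C1 forms, joining boron to the carbon that bears the oxygen-containing ring. B4-C3 breaks, and C3 has no bond to boron in the product. C3-C7 rises to a double bond. C7-C1 drops to a single bond. Nothing enters or leaves, so product and reactant are isomers, and each five-membered ring is drawn intact on both sides.

New in the product: C1 bears boron, hydrogen, the ring carbon and C7, four different substituents, and is drawn as a stereocentre with one defined configuration, while C3 is now a terminal methylene.

Both barriers count from the reactant at its lowest located minimum, at B3LYP-D3(BJ)/def2-SVP, with geometries and harmonic frequencies of that level, as an ideal gas at 298.15 K and 1 atm; in this class one molecule passes through the saddle point. From electronic to Gibbs free energy a barrier adds three changes: zero-point energy, thermal enthalpy, and entropy times minus the temperature. A correction of +3.0 kcal/mol leads from 38.6 kcal/mol in electronic energy to 41.6 kcal/mol in free energy. The entropy term alone comes to +4.7 kcal/mol: a single molecule keeps its translation and nearly all its rotation on the way to the saddle point. Over 131 counted reactions of the class: a median of +2.8 kcal/mol, +1.4 kcal/mol to +4.1 kcal/mol for four in five; here it lies inside that range. For a further reaction of the class: its electronic barrier plus 2.8 kcal/mol, margin 1.4 kcal/mol: enough in at least four of five counted reactions. Here: 38.6 kcal/mol plus 2.8 kcal/mol makes 41.4 kcal/mol, against 41.6 kcal/mol computed: 0.2 kcal/mol apart, inside the margin.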